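`CC[CH:2]=[N+:3]=[N-:7].C/[CH:8]=[CH:5]/C=O`

The ring of atoms in which the bonds change has five members at the saddle point, C2, N3, N7, C5 and C8 in that sequence around it, and it arises in this reaction: `CC[CH:2]=[N+:3]=[N-:7].C/[CH:8]=[CH:5]/C=O>>CC[C@@H:2]1[N:3]=[N:7][C@@H:5](C=O)[C@@H:8]1C`.

As drawn, from left to right, this step is a 1,3-dipolar cycloaddition of a diazo compound to an alkene.

What is the diazo compound? `CC[CH:2]=[N+:3]=[N-:7]` is a chain of three carbons that ends in two nitrogens. C2 carries an ethyl group and one hydrogen, and a double bond joins it to N3. N3 carries the formal positive charge and a double bond to N7. N7 is the terminal atom and carries the formal negative charge.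

What is the alkene? `C/[CH:8]=[CH:5]/C=O` is an aldehyde with a chain of four carbons, drawn as the trans isomer. C8 carries a methyl group and one hydrogen, C5 carries the aldehyde group and one hydrogen, and a double bond joins C8 to C5. The methyl group and the aldehyde group are drawn unchanged on each side of the arrow.

Which bonds change? Two new bonds join the molecules: C2-C8 forms, and N7-C5 forms. The carbon end of the diazo compound thus meets the methyl-bearing carbon, and the terminal nitrogen meets the aldehyde-bearing carbon. C2-N3 drops to a single bond, and C8-C5 drops to a single bond. N3-N7 is drawn as a double bond on each side of the arrow.

What is new in the product? `CC[C@@H:2]1[N:3]=[N:7][C@@H:5](C=O)[C@@H:8]1C` holds a five-membered ring of three carbons and two nitrogens, with a nitrogen-nitrogen double bond inside it. The formal charges are gone, and N3 and N7 are neutral. C2, C5 and C8 now each bear four single bonds, one of them to a hydrogen and one to the ethyl, aldehyde or methyl group outside the ring, and each is drawn as a stereocentre.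

Counted from the separated molecules; in this class two molecules meet at the saddle point; all at B3LYP-D3(BJ)/def2-SVP, geometries and harmonic frequencies too, as ideal gases at 298.15 K and 1 atm each. The Gibbs free energy of activation is the electronic barrier plus the changes in zero-point energy and thermal enthalpy, plus the entropy term, which is minus the temperature times the change in entropy. A correction of +14.9 kcal/mol leads from 5.6 kcal/mol in electronic energy to 20.5 kcal/mol in free energy. By itself the entropy term is +13.9 kcal/mol: two molecules that moved freely are one unit at the saddle point, and that motion is now vibration. Over 641 counted reactions of the class: a median of +14.4 kcal/mol, +13.4 kcal/mol to +15.5 kcal/mol for four in five; here it lies inside that range. Adding 14.4 kcal/mol to the electronic barrier of each of these reactions gave the one in free energy to within 1.1 kcal/mol in at least four cases in five: the margin to keep. Here: 5.6 kcal/mol plus 14.4 kcal/mol makes 20.0 kcal/mol, against 20.5 kcal/mol computed: 0.5 kcal/mol apart, inside the margin.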